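The reactant `N[N:2](O)[CH2:6][O:4][CH3:9]` is a small open chain. The nitrogen N2 bears an amino group, a hydroxyl group and the methylene carbon C6. C6 is bonded in turn to the ether oxygen O4, and O4 bears a methyl group. Two rearrangements of these atoms are drawn, and in each the reacting atoms form a ring of four atoms at the saddle point.

In channel 2, written `N[N:2](O)[CH2:6][O:4][CH3:9]>>[O:4]=[CH2:6].N[N:2](O)[CH3:9]`, the methyl carbon C9 changes its partner: C9-N2 forms and C9-O4 breaks. C6-N2 breaks as well, and C6-O4 rises to a double bond. The product side holds two molecules, `C=O` and `CN(N)O`.

In channel 1, written `C[O:4][CH2:6][N:2](N)[OH:5]>>C[O:4][N:2](N)[CH2:6][OH:5]`, the two oxygen atoms exchange places. N2-O4 forms and C6-O5 forms, while N2-O5 breaks and C6-O4 breaks. The product is the single molecule `CON(N)CO`.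

The forecaster reasoned that the exchange in channel 1 trades two single bonds for two of nearly equal strength, so that nothing in the product would pull its saddle point down. It reasoned that two oxygen atoms with their lone pairs would repel each other in a four-membered arrangement. For channel 2 the forecaster argued that only one group migrates, and that the nitrogen lone pair could push on the methyl carbon while the new carbonyl bond develops. The forecaster expected that channel 2 would win, by a clear margin.

For the energies a convention is needed: barriers are counted from the reactant as the data set optimised it on its own; unless something else is named they are given in electronic energy, in the gas phase, at B3LYP-D3/TZVP. The energies are the RGD1 data set's own, at B3LYP-D3/TZVP; the set assigned each saddle point to its reaction with a trained classifier and reports no path followed from any of them at a DFT level; bond orders and charges are ours, at B3LYP-D3(BJ)/def2-SVP on the data set's geometries.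

On the two barriers: the blind forecast that channel 2 would have the lower barrier does not hold: the barrier in electronic energy at B3LYP-D3/TZVP in the gas phase (above the reactant as the data set optimised it on its own) on channel 2, 69.8 kcal/mol, is higher than that on channel 1, 56.2 kcal/mol. The calculation gives the gap directly: the barrier in electronic energy at B3LYP-D3/TZVP in the gas phase (above the reactant as the data set optimised it on its own) of channel 2 lies 13.6 kcal/mol above that of channel 1. On that gap: the blind forecast of 12.0 kcal/mol for the gap by which channel 2 would lie below the other, both barriers taken in electronic energy at B3LYP-D3/TZVP in the gas phase (above the reactant as the data set optimised it on its own), came out 25.6 kcal/mol too large. Among the rival channels, channel 1 is favoured over channel 2, of the channels that the data set holds from this reactant. For the two product sides the calculation finds that the reaction energy in electronic energy at B3LYP-D3/TZVP in the gas phase (between the molecules of the two sides, each as the data set optimised it on its own) on channel 2, 10.4 kcal/mol, is higher than that on channel 1, -1.0 kcal/mol.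

What sets the two saddle points apart is read from bond orders and charges: the bond orders are of Wiberg's kind, in the IAO basis and the charges are IAO charges, at B3LYP-D3(BJ)/def2-SVP on the data set's geometries. For channel 2 the calculation finds that on average the three forming and breaking bonds stand at 36% of their change in bond order at the transition state of channel 2, and the transition state of channel 2 is early. Among its bonds, at the transition state of channel 2, C9-N2 is further along than C6-N2, and C9-O4 is further along than C6-N2 at the transition state of channel 2. For channel 1 the calculation finds that on average the four forming and breaking bonds stand at 50% of their change in bond order at the transition state of channel 1, and the transition state of channel 1 is central. Among its bonds, at the transition state of channel 1, C6-O5 is less advanced than N2-O5, and at the transition state of channel 1, N2-O4 is less advanced than C6-O4. On how evenly the bonds change, the synchronicity at the transition state of channel 1, 0.75, is larger than that at the transition state of channel 2, 0.67. The oxygen atoms of channel 1 appear as O5 with a charge of -0.70 e at the transition state of channel 1 and O4 with a charge of -0.50 e. Channel 2 shows C9 with a charge of -0.26 e at the transition state of channel 2 and N2 with a charge of 0.13 e. For the carbon common to both rings, the charge on C6 at the transition state of channel 1, 0.07 e, and that at the transition state of channel 2, 0.07 e, are about the same.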